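The propyl member is `[CH:5]#[N+:6][NH-:3].CCC[C:4]1=[CH:8]CCCC1>>CCC[C@:4]12CCCC[C@H:8]1[CH:5]=[N:6][NH:3]2`, and the ethoxycarbonyl member is `[CH:5]#[N+:6][NH-:3].CCOC(=O)[C:4]1=[CH:8]CCCC1>>CCOC(=O)[C@@:4]12CCCC[C@@H:8]1[CH:5]=[N:6][NH:3]2`.

Read from left to right, both reactions drawn here are of one class: each is a 1,3-dipolar cycloaddition of a nitrile imine to an alkene.

A single change separates the two structures: C4 of the alkene carries a propyl group in the propyl member and an ethoxycarbonyl group in the ethoxycarbonyl member. The propyl group is a chain of three carbons, bound to C4 through its methylene end; the ethoxycarbonyl group is bound to C4 through its carbonyl carbon, which also holds the ethoxy oxygen. Either group stands directly on a reacting atom, which gains a new bond. The other partner is common to both members: the nitrile imine, a chain of three atoms in which C5 carries a hydrogen and is triply bound to N6, N6 bears a formal positive charge, and N3 bears a hydrogen and a formal negative charge. The alkene is a cyclohexene ring whose double bond C8-C4 joins the substituted carbon C4 to C8, which carries a hydrogen. In both members two bonds form: C5-C8 and N3-C4. C8-C4 drops to a single bond, C5-N6 is a double bond in the product, and no bond between two atoms is lost. Each product is a bicycle: a five-membered ring of C5, N6, N3, C4 and C8, with a hydrogen on N3, shares C8-C4 with the six-membered carbocycle.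

No structure is optimised anew for the other kind of energy: geometries and harmonic frequencies are those of B3LYP-D3(BJ)/def2-SVP; which barrier is the lower is said only for gaps over 1.0 kcal/mol; a barrier means, for both members, the height above the separated molecules; every barrier below is computed at B3LYP-D3(BJ)/def2-SVP in the gas phase; zero-point-corrected means that the zero-point energy of the harmonic vibrations is added to the electronic energy. In electronic energy the barrier is 7.4 kcal/mol for the propyl member and 3.0 kcal/mol for the ethoxycarbonyl member: the ethoxycarbonyl member has the lower barrier, by 4.4 kcal/mol. The propyl member comes to a barrier of 8.6 kcal/mol in the zero-point-corrected energy, the ethoxycarbonyl member to one of 4.4 kcal/mol; the gap is 4.2 kcal/mol, and the lower barrier is the ethoxycarbonyl member's. Between electronic energy and the zero-point-corrected energy the two barriers move by +1.2 kcal/mol (the propyl member) and +1.4 kcal/mol (the ethoxycarbonyl member); the ethoxycarbonyl member's barrier less the propyl member's makes a gap of -4.4 kcal/mol before the change and of -4.2 kcal/mol after, a move of 0.2 kcal/mol. Among 51 counted pairs that 66 reactions of the class form, the sizes of the moves have these medians: 1.4 kcal/mol for a barrier, 0.2 kcal/mol for a gap; for eight of ten gaps the move is 0.3 kcal/mol or less; the order that is called in electronic energy, in 34 pairs, stands in the zero-point-corrected energy in 32, is turned round in none and is too close to call in 2; this pair is one of those counted. For a further pair of this class, what the gap is in electronic energy serves as the estimate in the zero-point-corrected energy, and eight of ten stay within 0.3 kcal/mol of that; a barrier by itself moves by 1.4 kcal/mol in the median, at least twice as far as a gap (0.2 kcal/mol); how true the harmonic treatment is lies outside these numbers. The gap of this pair moves by 0.2 kcal/mol, which lies within the 0.3 kcal/mol that covers eight cases of ten; and the order stands: the lower barrier is the ethoxycarbonyl member's in electronic energy and in the zero-point-corrected energy.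

How often such an estimate holds was counted on some computed cases of the class; for further cases it may hold less often.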